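What sits on the reacting atoms can be read off the drawing, `c1cc(OC[C@@H]2CO2)ccc1[C:6](/[CH:1]=[CH:9]/c1ccsc1)=O.C[S-:4]>>c1scc([C@@H:9]([S:4]C)/[CH:1]=[C:6](/[O-])c2ccc(cc2)OC[C@@H]2CO2)c1`. C9 carries a thiophene ring and one hydrogen, and a double bond joins it to C1. C1 carries one hydrogen and is bonded to C6. C6 is a carbonyl carbon, and it carries a benzene ring; para to C6, an oxygen on that ring links through a methylene group to an epoxide. S4 is the sulfur of the methanethiolate, with a methyl group and the formal negative charge. In the product, the formal negative charge stands on the oxygen on C6.

Comparing the two sides, C9-S4 forms, C1-C9 becomes single, C6-C1 becomes a double bond, and the bond from C6 to its oxygen becomes single. In kind, the step is a conjugate addition of a thiolate to an unsaturated carbonyl compound. The neural network potential OrbMol v2 gave both energies and geometries. The potential approximates ωB97M-V with def2-TZVPD. Energies and geometries both carry a correction from a small network trained on like steps at the potential's target DFT level.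

What has to be known next? How close do the sulfur and C9 stand at the saddle point? The computed structure has C9-S4 measuring 2.51 Å in the transition state. Beside it stands C9-S4 at 1.94 Å at the product end of the path. A distance covers one bond, so what of the neighbouring bonds? Here, the charges and the Wiberg bond orders stem from GFN2-xTB. The computation shows a bond order of 0.33 for C9-S4 in the transition state, a bond order of 1.49 for C1-C9 and a bond order of 1.21 for C6-C1. Which partner gives electrons in that picture? The methanethiolate has given up electron density at the saddle point, and the substrate has taken up electron density at the saddle point.

Two questions on energy remain open: what is the barrier, and where does the step finish? Throughout, energies are gas-phase electronic energy, measured from the two partners' complex. The step has an activation barrier of 8.2 kcal/mol. For the step as a whole, the calculation finds a reaction energy of 5.1 kcal/mol, from the first minimum to the last. The barrier is counted from one arrangement and conformer of the partners, and a lower one may exist. The saddle point lies below the separated partners.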